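`C[C:6](=O)[N:4](C)/[C:1](O)=[CH:7]\N`

C6-C7 has to be made and N4-C6 has to be broken in `C[C:6](=O)[N:4](C)/[C:1](O)=[CH:7]\N>>C[C:6](=O)[CH:7](N)/[C:1](O)=[N:4]/C`. A carbon-carbon bond forms, a carbon-nitrogen bond breaks, a carbon-nitrogen single bond becomes a double bond and a carbon-carbon double bond becomes a single bond: this pattern the step shares with the other members of its class, steps that start from one molecule, all from two public data sets, all recomputed at one level. The class takes in which changing bonds share an atom and leaves out all else in a structure; in size the members go up to 10 non-hydrogen atoms.

The reactant is an open chain built round N4, a nitrogen with three carbon neighbours: a methyl group, the carbonyl carbon C6 and C1. C6 carries a methyl group of its own and a doubly bonded oxygen, and these make up an acetyl group on N4. C1 carries a hydroxyl group and stands in a carbon-carbon double bond to C7, which carries one hydrogen and an amino group. As drawn, the amino group and N4 lie on the same side of that double bond. C6 and C7 have no bond between them in the reactant; the chain links them through N4 and C1. At the saddle point these four reacting atoms form a ring of four atoms. In the product, N4-C1 is a double bond and C1-C7 is a single bond. C7 now bears the acetyl group beside its amino group and hydrogen, C1 bears the hydroxyl group with N4 as its doubly bonded partner, and N4 bears the methyl group and C1 alone.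

In this class one molecule passes through the saddle point; its barriers here are measured from the minimum at the reactant end of the path, at B3LYP-D3(BJ)/def2-SVP, gas phase, on that level's own geometries and harmonic frequencies. Zero-point energy is what a molecule's vibrations keep at absolute zero; a barrier takes in its change from starting point to saddle point. For this step the calculation gives 43.7 kcal/mol in electronic energy and 42.7 kcal/mol with zero-point energy: its correction is -1.0 kcal/mol. Among 194 steps of this class the correction runs from -3.1 kcal/mol to -1.6 kcal/mol in four cases of five, with -2.3 kcal/mol as its median; the step told here lies over that range. For a further step of the class: its electronic barrier less 2.3 kcal/mol, margin 0.8 kcal/mol: enough in at least four of five counted steps. The rule's answer for this step is 41.4 kcal/mol, the calculated barrier 42.7 kcal/mol; they part by 1.3 kcal/mol: outside the margin.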